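A: Start with what is drawn. The reactant `O=C1C[NH:4][CH2:6]1` is a ring of four atoms: a carbonyl carbon, two methylene groups and an amine nitrogen, N4, that carries one hydrogen. C6 is one of the methylene carbons. It sits between N4 and the carbonyl carbon, and it carries both H6a and H6b.

B: And the products?

A: Dihydrogen, `[H][H]`, and `[O-]C1=[C+:6][NH:4]C1`. The ring stays whole. C6 is left with two neighbours only, drawn with a positive charge, and the oxygen is drawn with a negative one.

B: So both hydrogens leave the same carbon. C6-H6a breaks, C6-H6b breaks, and H6b-H6a forms. The reacting atoms C6, H6a and H6b make a ring of three at the transition state.

A: Yes. What would one expect from that alone?

B: The forecaster reasoned that the nitrogen and the carbonyl group flanking C6 should stabilise the two-coordinate carbon. It still expected the loss of two bonds to carbon for one bond between hydrogens to be strongly uphill. The forecaster argued that the transition state should therefore look like the product side and come late.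

A: And the shape of the path?

B: The forecaster thought that the bridging hydrogens could settle nowhere in between, so it expected one stage with no intermediate. It also expected the two hydrogens to leave unevenly, with C6-H6a going before C6-H6b. For the barrier, the forecaster assumed that the two flanking groups would take a share off the value of an unstabilised case.

A: Then let us walk the path. Two conventions are needed: energies are given in electronic energy at B3LYP-D3(BJ)/def2-SVP in the gas phase, unless something else is named, and a barrier is counted from the minimum at the reactant end of the path. Also, the charges are IAO charges and the bond orders are of Wiberg's kind, in the IAO basis.

B: Where do the two hydrogens stand on the way up, relative to C6 and to each other?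

A: The calculation gives a point on the climb: at 22% of the stretch of the path in which the bonds change the electronic energy at B3LYP-D3(BJ)/def2-SVP in the gas phase is 64.8 kcal/mol above the minimum at the reactant end of the path, with H6b-H6a at 1.42 Å (bond order 0.04), C6-H6b at 1.10 Å (0.89), C6-H6a at 1.62 Å (0.65).

B: Where does the top lie?

A: According to the calculation, the transition state comes at 47% of the stretch of the path in which the bonds change. On its position: the blind forecast that the transition state would be late does not hold: judged by how far the bond changes have come, the transition state is central.

B: How high is it?

A: The calculation gives an 82.6 kcal/mol barrier in electronic energy above the minimum at the reactant end of the path at B3LYP-D3(BJ)/def2-SVP in the gas phase. On the same geometry, the second level gives an 89.1 kcal/mol barrier in electronic energy above the minimum at the reactant end of the path at ωB97M-V/def2-TZVP//B3LYP-D3(BJ)/def2-SVP in the gas phase.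

B: And against the guess?

A: On the height, the blind forecast of 80.0 kcal/mol for the barrier in electronic energy above the minimum at the reactant end of the path at B3LYP-D3(BJ)/def2-SVP in the gas phase came out 2.6 kcal/mol too low.

B: Now look beyond the top. What is left of the two bonds to C6, and how does the hydrogen pair stand?

A: On the product side of the path, at 73% of the stretch of the path in which the bonds change the electronic energy at B3LYP-D3(BJ)/def2-SVP in the gas phase is 75.4 kcal/mol above the minimum at the reactant end of the path, with H6b-H6a at 0.79 Å (bond order 0.79), C6-H6b at 1.65 Å (0.19), C6-H6a at 2.25 Å (0.15).

B: Does anything interrupt the path between the two ends?

A: On its shape, the blind forecast that the path would run in one stage holds: the path has a single stage.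

B: That leaves the sequence of the two bonds to C6. What does the transition state show?

A: There, C6-H6a is further along than C6-H6b at the transition state, and C6-H6b and H6b-H6a are about equally far along at the transition state.

B: And over the whole path?

A: On the sequence: the blind forecast that C6-H6a would change before C6-H6b along the path has the numbers leaning for it: they put C6-H6a ahead, though not by enough on every measure for a firm call.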